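`C[C:8]#[CH:9].COc1cccc([S:7][OH:5])c1>>COc1cccc([S@@:7](/[CH:9]=[CH:8]/C)=[O:5])c1`

`C[C:8]#[CH:9].C1CCC([S:7][OH:5])C1>>C/[CH:8]=[CH:9]/[S@:7](C1CCCC1)=[O:5]`

The two reactions shown share their class: either one, taken from left to right as drawn, is a syn addition of a sulfenic acid to an alkyne over five centres, giving the vinyl sulfoxide.

One group is exchanged between the two reactions: the substituent on S7 is a 3-methoxyphenyl ring in the 3-methoxyphenyl member and a cyclopentyl ring in the cyclopentyl member. The left-hand side of each reaction consists of two separate molecules. One is the alkyne, with its triple bond C8-C9, a methyl group on C8 and a hydrogen on C9. The other is the sulfenic acid, in which S7 is bonded to O5 and O5 to H5. The right-hand side is a single molecule, the vinyl sulfoxide. It has two bonds that the left-hand side lacks, C8-H5 and C9-S7, and the O5-H5 bond is lost. C8-C9 drops to a double bond, and the sulfur-oxygen bond is drawn double. The exchanged group is attached directly to S7 on both sides, and S7 is one of the atoms whose bonds change. Its attachment point is a ring carbon in each member. In the 3-methoxyphenyl member, the methoxy group stands further off, meta to that ring carbon.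

Reaction energies are ranked with their signs, the more negative being the lower, and not ranked at 1.0 kcal/mol or less apart; a reaction energy is, for both members, the difference between the separate, relaxed molecules of the two sides, left-hand side subtracted from right-hand side; reactants and products keep their gas-phase structures, and the solvent model is applied to these in a single-point calculation; the level B3LYP-D3(BJ)/def2-SVP and electronic energy are common to the four reaction energies.

For the reaction energy in the gas phase the calculation returns -23.9 kcal/mol for the 3-methoxyphenyl member and -27.7 kcal/mol for the cyclopentyl member: the cyclopentyl member is lower in reaction energy by 3.8 kcal/mol.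

In a conductor-like polarizable continuum model of toluene the reaction energy of the 3-methoxyphenyl member is -22.8 kcal/mol and that of the cyclopentyl member -26.9 kcal/mol; the difference comes to 4.1 kcal/mol, and the lower value belongs to the cyclopentyl member.

On paper, the cyclopentyl member's reaction forwards and the 3-methoxyphenyl member's backwards add up to an exchange, whose energy is the cyclopentyl member's reaction energy less the 3-methoxyphenyl member's.

The shifts from the gas phase to the conductor-like model of toluene are +1.1 kcal/mol (the 3-methoxyphenyl member) and +0.8 kcal/mol (the cyclopentyl member): the difference goes from -3.8 kcal/mol to -4.1 kcal/mol, a change of 0.3 kcal/mol.

Within the class (217 counted pairs from 172 reactions), one reaction energy shifts by 0.5 kcal/mol and a pair's difference by 0.3 kcal/mol (median sizes); in eight pairs out of ten the difference changes by 0.5 kcal/mol at most; ranking is possible in the gas phase for 144 pairs: in the conductor-like model of toluene the ranking comes out the same in 137, opposite in none, too close to call in 7; this pair is part of that count.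

On a further pair from this class, the difference in the gas phase serves as the estimate in the conductor-like model of toluene, to within 0.5 kcal/mol eight times out of ten; of the 144 ranked pairs the ranking survives in 137; the 0.3 kcal/mol of a difference compares with 0.5 kcal/mol for a reaction energy on its own: larger, though not double; what is measured is the change of medium, not the error of the continuum model.

For this pair the rule is off by 0.3 kcal/mol, a miss within the 0.5 kcal/mol that covers eight pairs in ten; and the cyclopentyl member keeps the lower reaction energy from the gas phase to the conductor-like model of toluene.

How often such an estimate holds was counted on some computed cases of the class; for further cases it may hold less often.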